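Made and broken in `C/[N:5]=[CH:3]/[C:7](C1CC1)=[CH:4]\[O:9][SiH:1](C)C>>C[N:5](/[CH:3]=[C:7](/C1CC1)[CH:4]=[O:9])[SiH:1](C)C`: N5-Si1 forms, O9-Si1 breaks. As drawn, from left to right, this step is a 1,5-shift of a silyl group from oxygen to nitrogen. The reacting atoms form an open chain: N5, C3, C7, C4, O9. N5 carries a methyl group and is double-bonded to C3. C3 holds one hydrogen and a single bond to C7. C7 bears the cyclopropyl ring and is double-bonded to C4. C4 holds one hydrogen and a single bond to O9. O9 carries the silicon atom Si1, which bears one hydrogen and two methyl groups. Neither structure carries a formal charge. Along the chain, N5-C3 drops to a single bond and C3-C7 rises to a double bond, while C7-C4 drops to a single bond and C4-O9 rises to a double bond. In the product, N5 bears the methyl group, C3 and Si1, all through single bonds, and C4 with O9 is an aldehyde group. Barriers from the reactant at its lowest located minimum, in electronic energy, in the gas phase, on geometries optimised at B3LYP-D3(BJ)/def2-SVP. From M06-2X/def2-TZVP to ωB97M-V/def2-TZVP this step's barrier goes from 8.1 kcal/mol to 6.7 kcal/mol: by -1.4 kcal/mol. For that change the class's median is -1.2 kcal/mol over 64 steps computed alike; eight of ten lie between -1.8 kcal/mol and -0.7 kcal/mol; this step lies inside that span. For a next step computed alike expect the barrier at ωB97M-V/def2-TZVP within 0.6 kcal/mol of its barrier at M06-2X/def2-TZVP plus the class's median: of the steps counted, eight of ten or more bear that out. If nothing is added, this step's barrier at M06-2X/def2-TZVP is 1.4 kcal/mol off the one at ωB97M-V/def2-TZVP; the sum with the median, 6.9 kcal/mol, is 0.2 kcal/mol off, within the allowance. The 64 steps counted include this step.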